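Which bonds have to be made and broken in `C/[N+:5]([O-:2])=[CH:4]/c1cccs1.O=C[CH:6]=[CH2:7]>>C[N:5]1[O:2][CH2:7][C@H:6](C=O)[C@H:4]1c1cccs1`? Two bonds form, C4-C6 and O2-C7. C4-N5 drops to a single bond, and C6-C7 drops to a single bond. C4 bears the thiophene ring and N5 bears the methyl group. C6 bears the formyl group, and C7 is the methylene end of the alkene.

As drawn, from left to right, this step is a 1,3-dipolar cycloaddition of a nitrone to an alkene.

A drawing says which atoms gain new partners, and there it stops. It gives no height for a barrier and no energy for the step. To ask about those, a sceptic first wants to know where the structures came from. The saddle point and the minima on both sides were optimised at B3LYP-D3(BJ)/def2-SVP, and every other level here is a single point on those geometries. At the saddle point the reacting atoms form a ring of five atoms, and the shape is endo, with the formyl group s-cis to the reacting C6-C7 double bond.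

So how high is the barrier at the level that found these geometries, and what is the energy of the step from end to end? For the energies, here the level is B3LYP-D3(BJ)/def2-SVP in the gas phase, energies are told in electronic energy and a barrier is measured from the complex of the two partners, save where something else is named. The calculation arrives at a barrier that comes to 14.6 kcal/mol above the complex of the two partners, in electronic energy at B3LYP-D3(BJ)/def2-SVP in the gas phase. Beside it stands a reaction energy that comes to -7.1 kcal/mol between the minima at the two ends of the path, in electronic energy at B3LYP-D3(BJ)/def2-SVP in the gas phase.

Does that barrier belong to the step alone, or also to the level? The test is to keep the geometries and change the name of the level.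

Take B3LYP/def2-SVP, which shares its basis set with the geometry's level. This step then has a barrier that comes to 16.1 kcal/mol above the complex of the two partners, in electronic energy at B3LYP/def2-SVP//B3LYP-D3(BJ)/def2-SVP in the gas phase. For the two ends the calculation has a reaction energy that comes to -6.6 kcal/mol between the minima at the two ends of the path, in electronic energy at B3LYP/def2-SVP//B3LYP-D3(BJ)/def2-SVP in the gas phase. What is the shift against the reference? With B3LYP-D3(BJ)/def2-SVP as the reference, B3LYP/def2-SVP//B3LYP-D3(BJ)/def2-SVP gives a barrier, counted from the complex of the two partners, that is 1.5 kcal/mol higher, in electronic energy in the gas phase.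

What of another basis set under the same name of functional? Here B3LYP/6-31G(d) is the case to examine, with a barrier that comes to 15.4 kcal/mol above the complex of the two partners, in electronic energy at B3LYP/6-31G(d)//B3LYP-D3(BJ)/def2-SVP in the gas phase. Its figure for the two ends is a reaction energy that comes to -8.6 kcal/mol between the minima at the two ends of the path, in electronic energy at B3LYP/6-31G(d)//B3LYP-D3(BJ)/def2-SVP in the gas phase. And the shift? With B3LYP-D3(BJ)/def2-SVP as the reference, B3LYP/6-31G(d)//B3LYP-D3(BJ)/def2-SVP moves the barrier, counted from the complex of the two partners, by no more than 0.8 kcal/mol, in electronic energy in the gas phase: the two values count as about the same.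

The name B3LYP-D3(BJ)/def2-TZVP differs from the geometry's level in the basis set alone. That level yields a barrier that comes to 17.1 kcal/mol above the complex of the two partners, in electronic energy at B3LYP-D3(BJ)/def2-TZVP//B3LYP-D3(BJ)/def2-SVP in the gas phase. The step then comes out with a reaction energy that comes to -3.6 kcal/mol between the minima at the two ends of the path, in electronic energy at B3LYP-D3(BJ)/def2-TZVP//B3LYP-D3(BJ)/def2-SVP in the gas phase. How large is this shift? With B3LYP-D3(BJ)/def2-SVP as the reference, B3LYP-D3(BJ)/def2-TZVP//B3LYP-D3(BJ)/def2-SVP gives a barrier, counted from the complex of the two partners, that is 2.5 kcal/mol higher, in electronic energy in the gas phase.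

One name remains, M06-2X/def2-TZVP, which brings another functional on that same basis set. The saddle point there has a barrier that comes to 15.5 kcal/mol above the complex of the two partners, in electronic energy at M06-2X/def2-TZVP//B3LYP-D3(BJ)/def2-SVP in the gas phase. For the two ends the figure is a reaction energy that comes to -15.5 kcal/mol between the minima at the two ends of the path, in electronic energy at M06-2X/def2-TZVP//B3LYP-D3(BJ)/def2-SVP in the gas phase. The last question is the shift once again. With B3LYP-D3(BJ)/def2-SVP as the reference, M06-2X/def2-TZVP//B3LYP-D3(BJ)/def2-SVP moves the barrier, counted from the complex of the two partners, by no more than 0.9 kcal/mol, in electronic energy in the gas phase: the two values count as about the same.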